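`C1COC([C:6]2=[CH:1][CH:8]=[CH:5][CH2:2][S:4]2)O1`

Look at the drawing with me and start at C6. This ring carbon carries a dioxolane ring, a cyclic acetal, and it is bonded to sulfur S4 and to C1. What stands on the other side of sulfur? S4 is bonded to C2, a saturated methylene carbon, and C2 is joined to C5. Here is the whole step: `C1COC([C:6]2=[CH:1][CH:8]=[CH:5][CH2:2][S:4]2)O1>>C1COC([C:6](=[S:4])/[CH:1]=[CH:8]\[CH:5]=[CH2:2])O1`.

The step drawn here, read from left to right, is a six-electron ring opening of a 2H-thiopyran, in which the bond from sulfur to the saturated ring carbon breaks, to an open-chain thiocarbonyl compound with a cis middle double bond.

Which bonds change? S4-C2 breaks. S4-C6 rises to a double bond, C2-C5 rises to a double bond, and C8-C1 rises to a double bond. C5-C8 drops to a single bond, and C1-C6 drops to a single bond.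

What would you expect from the structures alone? The forecaster reasoned that a carbon-sulfur single bond was weaker than its carbon-oxygen counterpart. The forecaster judged the new carbon-sulfur double bond to be a poor pi bond. The open chain was expected to gain a conjugated double bond and a terminal vinyl group, but to lose that single bond and the cyclic delocalization that the forecaster mistakenly ascribed to the thiopyran ring, whose conjugation is in fact interrupted by the saturated C2. The acetal group was thought to give the thiocarbonyl no real help. The opening should therefore run uphill, with the closed thiopyran the more stable form. The barrier should stand somewhat above the reaction energy, with the terminal methylene twisting out of plane on the way.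

Now we need a convention: energies are given in electronic energy at ωB97M-V/def2-TZVP//B3LYP-D3(BJ)/def2-SVP in the gas phase and a barrier is counted from the reactant at its lowest located minimum, unless something else is named. How high is the climb? The calculation gives a 34.6 kcal/mol barrier in electronic energy above the reactant at its lowest located minimum at ωB97M-V/def2-TZVP//B3LYP-D3(BJ)/def2-SVP in the gas phase. The blind forecast of 27.0 kcal/mol for the barrier in electronic energy above the reactant at its lowest located minimum at ωB97M-V/def2-TZVP//B3LYP-D3(BJ)/def2-SVP in the gas phase lies 7.6 kcal/mol under the calculated value.

Now leave the bare electronic energy behind. Zero-point energy brings a 33.2 kcal/mol barrier in electronic energy with zero-point energy above the reactant at its lowest located minimum at ωB97M-V/def2-TZVP//B3LYP-D3(BJ)/def2-SVP in the gas phase. Enthalpy comes next, with a 33.2 kcal/mol barrier in enthalpy above the reactant at its lowest located minimum at ωB97M-V/def2-TZVP//B3LYP-D3(BJ)/def2-SVP in the gas phase. Then you reach a 32.8 kcal/mol barrier in free energy (harmonic, 1 atm) above the reactant at its lowest located minimum at ωB97M-V/def2-TZVP//B3LYP-D3(BJ)/def2-SVP in the gas phase. What does Grimme's treatment of low modes do? It gives each vibration an entropy between that of a harmonic oscillator and that of a free rotor, closer to the rotor the softer the vibration. That treatment yields a 33.1 kcal/mol barrier in free energy (low modes after Grimme, 1 atm) above the reactant at its lowest located minimum at ωB97M-V/def2-TZVP//B3LYP-D3(BJ)/def2-SVP in the gas phase. A change of standard state gives a 32.8 kcal/mol barrier in free energy (harmonic, 1 M) above the reactant at its lowest located minimum at ωB97M-V/def2-TZVP//B3LYP-D3(BJ)/def2-SVP in the gas phase. With both changes in place you get a 33.1 kcal/mol barrier in free energy (low modes after Grimme, 1 M) above the reactant at its lowest located minimum at ωB97M-V/def2-TZVP//B3LYP-D3(BJ)/def2-SVP in the gas phase.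

What about other functionals on the same geometries? One set of structures, the saddle point and the minima on both sides as optimised at B3LYP-D3(BJ)/def2-SVP, gives a barrier in electronic energy above the reactant at its lowest located minimum in the gas phase of 26.8 kcal/mol at B3LYP-D3(BJ)/def2-SVP, 27.1 kcal/mol at B3LYP/6-31G(d), 33.6 kcal/mol at M06-2X/6-31G(d) and 34.6 kcal/mol at ωB97M-V/def2-TZVP. Take the smaller basis first: from B3LYP-D3(BJ)/def2-SVP to B3LYP/6-31G(d)//B3LYP-D3(BJ)/def2-SVP the barrier, counted from the reactant at its lowest located minimum, moves by 0.3 kcal/mol: the two values count as about the same (this shift includes the effect of dropping the dispersion correction); both barriers are in electronic energy in the gas phase. Then change the functional: from B3LYP-D3(BJ)/def2-SVP to M06-2X/6-31G(d)//B3LYP-D3(BJ)/def2-SVP the barrier, counted from the reactant at its lowest located minimum, rises by 6.8 kcal/mol; both barriers are in electronic energy in the gas phase.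

What does a continuum solvent do? Going from the gas phase to a conductor-like polarizable continuum model of acetonitrile at B3LYP-D3(BJ)/def2-SVP, in electronic energy, moves the barrier, counted from the reactant at its lowest located minimum, by 0.1 kcal/mol: the two values count as about the same. With the second model, going from the gas phase to the SMD (solvation model based on density) continuum model of acetonitrile at B3LYP-D3(BJ)/def2-SVP, in electronic energy, moves the barrier, counted from the reactant at its lowest located minimum, by 0.2 kcal/mol: the two values count as about the same. Toluene comes next: going from the gas phase to a conductor-like polarizable continuum model of toluene at B3LYP-D3(BJ)/def2-SVP, in electronic energy, moves the barrier, counted from the reactant at its lowest located minimum, by 0.0 kcal/mol: the two values count as about the same. Its second model closes the series: going from the gas phase to the SMD (solvation model based on density) continuum model of toluene at B3LYP-D3(BJ)/def2-SVP, in electronic energy, moves the barrier, counted from the reactant at its lowest located minimum, by 0.2 kcal/mol: the two values count as about the same.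

Where does the step lead? The opening carries a reaction energy that comes to 22.0 kcal/mol in electronic energy between the reactant and the product, each at its lowest located minimum at ωB97M-V/def2-TZVP//B3LYP-D3(BJ)/def2-SVP in the gas phase. The blind forecast of 9.0 kcal/mol for the reaction energy in electronic energy between the reactant and the product, each at its lowest located minimum at ωB97M-V/def2-TZVP//B3LYP-D3(BJ)/def2-SVP in the gas phase lies 13.0 kcal/mol under the calculated value. The calculation also has a reaction energy that comes to 28.2 kcal/mol in electronic energy between the minima at the two ends of the path at ωB97M-V/def2-TZVP//B3LYP-D3(BJ)/def2-SVP in the gas phase. It further holds a reaction energy that comes to 21.2 kcal/mol in electronic energy between the minima at the two ends of the path at B3LYP-D3(BJ)/def2-SVP in the gas phase.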